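Bonds to make and unmake, read from `CC(=O)[C:8]#[N+:1][N-:4]C.[CH:2]#[CH:6]>>CC(=O)[c:8]1[n:1][n:4](C)[cH:6][cH:2]1`: C8-C2 and N4-C6 are the two new bonds, and C8-N1 and C2-C6 are the two triple bonds that have to give way.

The step drawn here, read from left to right, is a 1,3-dipolar cycloaddition of a nitrile imine to an alkyne.

Take the two molecules one at a time. `CC(=O)[C:8]#[N+:1][N-:4]C` is built on a chain of three atoms: C8, N1 and N4. C8 is the carbon end; it carries the acetyl group and has its triple bond to N1. N1 bears the formal plus charge and has two neighbours, C8 and N4. N4 is the nitrogen end: it bears the formal minus charge and a methyl group, and N1-N4 is drawn as a single bond. Neither end carries a hydrogen. `[CH:2]#[CH:6]` is acetylene: C2 and C6 are joined by a triple bond, and each bears one hydrogen and nothing else. The labels fix the pairing: C8 bonds to C2, and N4 bonds to C6. Both new bonds belong to the same step, and no bond breaks outright. The carbon-oxygen double bond of the acetyl group stays outside the bond changes. `CC(=O)[c:8]1[n:1][n:4](C)[cH:6][cH:2]1` holds a new five-membered ring of C8, N1, N4, C6 and C2, a pyrazole, and the formal charges are gone. In it C8 bears the acetyl group, N4 bears the methyl group, N1 bears no substituent, and C2 and C6 each keep their hydrogen.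

On geometries from B3LYP-D3(BJ)/def2-SVP throughout: electronic energies in the gas phase, with barriers from the complex of the two partners. Counted from the separated molecules this step's barrier at B3LYP-D3(BJ)/def2-SVP is 1.0 kcal/mol: the two first bind to a complex 5.7 kcal/mol below them, and it is from that complex that the climb to the saddle point starts; so the barriers here count from it. The depth of the complex is no sharp number here: in a double-zeta basis close partners borrow each other's basis functions, and that lowers both the complex and the transition state by a few kcal/mol against the separated molecules. Between B3LYP-D3(BJ)/def2-SVP and B3LYP-D3(BJ)/def2-TZVP this step's barrier moves by +0.9 kcal/mol: from 6.7 kcal/mol to 7.6 kcal/mol. Among the 153 steps of its class computed alike the median move is +0.8 kcal/mol; between 0.0 kcal/mol and +1.3 kcal/mol lie eight of ten: this step lies inside that span. Add the class's median to a barrier at B3LYP-D3(BJ)/def2-SVP: in eight of ten or more of these steps the sum lay within 0.8 kcal/mol of the barrier at B3LYP-D3(BJ)/def2-TZVP; on a next step of the class allow for as much. This step's own sum, 7.5 kcal/mol, misses its barrier at B3LYP-D3(BJ)/def2-TZVP by 0.1 kcal/mol: within the allowance; without the median added the miss is 0.9 kcal/mol; this step is itself among the 153 steps counted.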